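`C/[CH:1]=[CH:4]\[CH:3]=[O:8].C[C:6](c1ccccc1)=[CH2:2]`

The ring in which the bonds change has six atoms, C1, C4, C3, O8, C6 and C2 in that order round it, and it arises in the reaction `C/[CH:1]=[CH:4]\[CH:3]=[O:8].C[C:6](c1ccccc1)=[CH2:2]>>C[C@@H:1]1[CH:4]=[CH:3][O:8][C@@:6](C)(c2ccccc2)[CH2:2]1`. The step drawn here, read from left to right, is a hetero-Diels-Alder reaction of a heterodiene with an alkene. The heterodiene `C/[CH:1]=[CH:4]\[CH:3]=[O:8]` supplies a chain of four atoms: C1 carries a methyl group and a double bond to C4, C4 is singly bonded to C3, and C3 carries a double bond to O8. The alkene `[CH2:2]=[C:6](C)c1ccccc1` supplies the other two atoms: C2 is its methylene end, and C6 carries a methyl group and a phenyl group. Reading across to the product `C[C@@H:1]1[CH:4]=[CH:3][O:8][C@@:6](C)(c2ccccc2)[CH2:2]1`, two bonds form, C1-C2 and O8-C6, and they close a six-membered ring with one oxygen atom in it. C1-C4, C3-O8 and C2-C6 each drop to a single bond, while C4-C3 rises to a double bond. In the product, C6 holds O8, C2, the methyl group and the phenyl group, and C1 holds its methyl group, a hydrogen atom, C2 and C4; both are stereocentres as drawn. The transition state is exo, with methyl as the reference group.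

The setting, unless another is named: electronic energy, B3LYP-D3(BJ)/def2-SVP, the gas phase, with a barrier measured from the complex of the two partners. Bond orders are Wiberg bond orders in the IAO basis. The atoms to look at are those of the two new bonds, C1 and C2 on one side, O8 and C6 on the other. Once 26% of the stretch of the path in which the bonds change lies behind, the electronic energy at B3LYP-D3(BJ)/def2-SVP in the gas phase has come to 20.3 kcal/mol above the complex of the two partners; C1-C2 measures 2.09 Å (bond order 0.37), O8-C6 measures 2.59 Å (0.09). Where does the transition state lie? The transition state lies at 34% of the stretch of the path in which the bonds change. The calculation puts the climb to that point at a barrier that comes to 21.8 kcal/mol above the complex of the two partners, in electronic energy at B3LYP-D3(BJ)/def2-SVP in the gas phase. Beside it stands a barrier that comes to 27.4 kcal/mol above the complex of the two partners, in electronic energy at ωB97M-V/def2-TZVP//B3LYP-D3(BJ)/def2-SVP in the gas phase. How do the two forming bonds rate on the scale from early to late? Early or late is judged here by the bond orders: on average the two forming bonds have come 34% of their way at the transition state (early under 40%, late over 60%), which makes it early; the place on the way, in per cent of the stretch, is a second measure. Do C1-C2 and O8-C6 change together or one after the other? Along the path O8-C6 lags behind C1-C2. C1-C2 is half changed at 32% of the stretch of the path in which the bonds change, and O8-C6 is half changed at 70% of that stretch. Attention then turns again to O8-C6 and C1-C2. Once 97% of the stretch of the path in which the bonds change lies behind, the electronic energy at B3LYP-D3(BJ)/def2-SVP in the gas phase has come to 3.9 kcal/mol below the complex of the two partners; C1-C2 measures 1.55 Å (bond order 0.98), O8-C6 measures 1.59 Å (0.80). At 97% of that stretch the path is not yet at its end: the energy there lies 16.0 kcal/mol above the minimum at the product end of the path. The step comes with a -19.9 kcal/mol reaction energy between the minima at the two ends of the path, in electronic energy at B3LYP-D3(BJ)/def2-SVP in the gas phase.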